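Question: how high is the barrier for the transfer of a formyl group from `O=[CH:3][NH:7]O` to the inner alkene carbon of `C=[CH:2]C`, and how does that number differ among the levels applied to it?

At the saddle point the reacting atoms C2, C3, N7 and H2 form a ring of four atoms, and every bond that changes lies in it. The labelled reaction is `C=[CH:2]C.O=[CH:3][NH:7]O>>C=[C:2](C)[CH:3]=O.O[NH2:7]`. In `C=[CH:2]C`, C2 is the alkene carbon that carries the methyl group and the hydrogen H2. In `O=[CH:3][NH:7]O`, C3 is the formyl carbon and N7 is the nitrogen bonded to it, which also carries the hydroxyl group. Read around the ring, C2-C3 forms and N7-C3 breaks, so the formyl group passes from nitrogen to carbon. On the other side of the ring, C2-H2 breaks and H2-N7 forms, so the hydrogen goes the opposite way. Two bonds form and two break in the same step. The products are `C=[C:2](C)[CH:3]=O`, in which C2 now bears the formyl group, and `NO`.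

The saddle point and the minima on both sides were optimised at B3LYP-D3(BJ)/def2-SVP; every other level is a single point on those geometries. Which barrier does each level assign to this four-atom exchange? What is the share of the dispersion term?

A convention comes before the energies: barriers are counted from the separated molecules; unless something else is named they are given in electronic energy, in the gas phase, at B3LYP-D3(BJ)/def2-SVP.

For the barriers, on the geometries optimised at B3LYP-D3(BJ)/def2-SVP, the saddle point's and those of the minima on both sides, the barrier in electronic energy above the separated molecules in the gas phase comes to 62.5 kcal/mol at B3LYP-D3(BJ)/def2-SVP, 67.8 kcal/mol at B3LYP/def2-SVP and 67.6 kcal/mol at ωB97M-V/def2-TZVP.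

The reaction energies are a separate matter. The geometry's own level yields a reaction energy of 9.0 kcal/mol in electronic energy between the separate, relaxed molecules of the two sides at B3LYP-D3(BJ)/def2-SVP in the gas phase. Leaving out the dispersion term yields a reaction energy of 9.9 kcal/mol in electronic energy between the separate, relaxed molecules of the two sides at B3LYP/def2-SVP//B3LYP-D3(BJ)/def2-SVP in the gas phase. The third level yields a reaction energy of 6.4 kcal/mol in electronic energy between the separate, relaxed molecules of the two sides at ωB97M-V/def2-TZVP//B3LYP-D3(BJ)/def2-SVP in the gas phase.

Now the shifts of the barrier. As for dispersion, at B3LYP-D3(BJ)/def2-SVP, in electronic energy, the D3(BJ) dispersion term lowers the barrier, counted from the separated molecules, by 5.3 kcal/mol. As for the third level, set against B3LYP-D3(BJ)/def2-SVP, ωB97M-V/def2-TZVP//B3LYP-D3(BJ)/def2-SVP raises the barrier, counted from the separated molecules, by 5.1 kcal/mol, both in electronic energy in the gas phase.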